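In the ketene `N#CC[C:7](CC#N)=[C:8]=O`, C7 bears two identical cyanomethyl groups, each a methylene carbon with a cyano group on it, and C8 lies between C7 and the oxygen atom, with a double bond to each. In the alkyne `FC(F)(F)[C:9]#[CH:5]`, the two ends of the triple bond differ: C9 bears a trifluoromethyl group and C5 bears a hydrogen atom. The product side is the single molecule `N#CC[C:7]1(CC#N)[C:8](=O)[C:9](C(F)(F)F)=[CH:5]1`. The step drawn here, read from left to right, is a [2+2] cycloaddition of a ketene with an alkyne to a cyclobutenone.

Two bonds are new on the product side. C7-C5 forms, joining the carbon with the two cyanomethyl groups to the hydrogen-bearing end of the alkyne. C8-C9 forms, joining the carbon that carries the oxygen atom to the end with the trifluoromethyl group. No drawn connection between two atoms is gone entirely: C7-C8 drops to a single bond, and C9-C5, a triple bond in the alkyne, is a double bond in the product. The new ring has four members, C7, C8, C9 and C5. In it, C7 is bonded to four carbon atoms, namely C8, C5 and the two methylene carbons, and bears no hydrogen atom. The carbonyl carbon C8 has C7 and C9 as its ring neighbours, and its oxygen atom lies outside the ring. The alkene carbon C9 has the trifluoromethyl group as its substituent outside the ring, and its alkene partner C5 has the hydrogen atom.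

Each reaction energy is taken between the separate, relaxed molecules of the two sides; one set of geometries, optimised at B3LYP-D3(BJ)/def2-SVP, serves both levels; the comparison is of electronic energies in the gas phase. This step's reaction energy is -43.5 kcal/mol at M06-2X/def2-TZVP and -47.4 kcal/mol at ωB97M-V/def2-TZVP; that is a shift of -3.9 kcal/mol. In this class, with 108 steps counted, the median shift is -3.8 kcal/mol, with eight of ten between -4.7 kcal/mol and -2.8 kcal/mol; this step, one of those counted, lies inside that span. For a further step in this class, take 3.8 kcal/mol off the value at M06-2X/def2-TZVP, and the result estimates that step's reaction energy at ωB97M-V/def2-TZVP, with a margin of 1.0 kcal/mol, as far as that span reaches from the median; what the margin covers is the shift's spread among the counted steps, not the error of either level. Applied to this step, the rule turns -43.5 kcal/mol into -47.3 kcal/mol (less 3.8 kcal/mol), where ωB97M-V/def2-TZVP gives -47.4 kcal/mol, a gap of 0.1 kcal/mol, inside the margin; taken over unchanged, the value at M06-2X/def2-TZVP would lie 3.9 kcal/mol from the one at ωB97M-V/def2-TZVP.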